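In `C=[CH:8][N@@H+:7](O)[O-:3]` the nitrogen N7 bears four substituents: the vinyl carbon C8, a hydroxyl group, a hydrogen and the oxide oxygen O3. N7 carries the formal positive charge and O3 the formal negative one, and O3 and C8 are both bonded to N7 while having no bond to each other. In the product `C=[CH:8][O:3][NH:7]O` the vinyl group sits on O3, and both formal charges are gone. Reading one structure against the other, C8-O3 forms and N7-C8 breaks, while N7 keeps its hydroxyl group and its hydrogen throughout. The vinyl carbon thus passes from nitrogen to the neighbouring oxygen. At the saddle point the reacting atoms N7, O3 and C8 form a ring of three atoms. The terminal methylene end of the vinyl group takes no part in the bonds that change.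

How high is the saddle point above the reactant minimum, and how does the number depend on the level at which the energy is evaluated? For what follows, the level is B3LYP-D3(BJ)/def2-SVP in the gas phase and the energies are given in electronic energy, unless something else is named; a barrier is counted from the minimum at the reactant end of the path. The saddle point and the minima on both sides were optimised there, and every other level is a single point on those geometries. The geometry's own level yields a barrier of 41.6 kcal/mol in electronic energy above the minimum at the reactant end of the path at B3LYP-D3(BJ)/def2-SVP in the gas phase. For the step as a whole it gives a reaction energy of -13.1 kcal/mol in electronic energy between the minima at the two ends of the path at B3LYP-D3(BJ)/def2-SVP in the gas phase.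

What does the same basis set give once the dispersion term is left out of the name? The calculation finds a barrier of 41.4 kcal/mol in electronic energy above the minimum at the reactant end of the path at B3LYP/def2-SVP//B3LYP-D3(BJ)/def2-SVP in the gas phase, beside a reaction energy of -14.1 kcal/mol in electronic energy between the minima at the two ends of the path at B3LYP/def2-SVP//B3LYP-D3(BJ)/def2-SVP in the gas phase. As for the shift, set against B3LYP-D3(BJ)/def2-SVP, B3LYP/def2-SVP//B3LYP-D3(BJ)/def2-SVP moves the barrier, counted from the minimum at the reactant end of the path, by 0.1 kcal/mol, which counts as about the same, both in electronic energy in the gas phase.

What comes from the remaining level, which differs in both parts of its name? The single points deliver a barrier of 39.8 kcal/mol in electronic energy above the minimum at the reactant end of the path at ωB97M-V/def2-TZVP//B3LYP-D3(BJ)/def2-SVP in the gas phase. The two minima are separated by a reaction energy of -14.0 kcal/mol in electronic energy between the minima at the two ends of the path at ωB97M-V/def2-TZVP//B3LYP-D3(BJ)/def2-SVP in the gas phase. For the barrier, set against B3LYP-D3(BJ)/def2-SVP, ωB97M-V/def2-TZVP//B3LYP-D3(BJ)/def2-SVP lowers the barrier, counted from the minimum at the reactant end of the path, by 1.8 kcal/mol, both in electronic energy in the gas phase.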